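The bonds to be made and broken are named by the atom labels of the reaction `CC[C:9](CC=O)([CH2:3]C)[S@:8](C)=[O:5]>>CC/[C:9](CC=O)=[CH:3]/C.C[S:8][OH:5]`. The step drawn here, read from left to right, is a sulfoxide syn elimination. H3-O5 forms, while H3-C3 and C9-S8 break. The reactant is a sulfoxide whose sulfur, S8, is drawn with a defined configuration and bears O5, a methyl group and C9. Beside S8, C9 carries three carbon substituents: an ethyl group, a two-carbon chain ending in an aldehyde, and a second ethyl group whose methylene carbon is C3. This C3 bears a methyl group and H3. H3 passes from C3 to O5, and C3-C9 rises to a double bond. The alkene product is an unsaturated aldehyde: C9 bears the ethyl group and the aldehyde chain, C3 bears a methyl group and one hydrogen, and the drawing places that methyl group trans to the ethyl group on C9. The other product is methanesulfenic acid, in which S8 carries the methyl group and O5 carries the former H3. The sulfur-oxygen link is drawn double in the reactant and single in this acid. A barrier is counted from the reactant at its lowest located minimum; every structure stays as optimised in the gas phase; a solvent model changes the energy alone; one level serves throughout, B3LYP-D3(BJ)/def2-SVP, and the energies are electronic. For this step the calculation gives a barrier of 23.8 kcal/mol in a conductor-like polarizable continuum model of acetonitrile and of 23.2 kcal/mol in the SMD (solvation model based on density) continuum model of acetonitrile: a change of -0.6 kcal/mol. Taking the 117 counted steps of the class together, the median of the shifts is -0.7 kcal/mol, and -1.0 kcal/mol to -0.4 kcal/mol is the span of eight in ten; this step does not belong to those counted and lies within that span. Where a further step of this class comes in, the barrier in the conductor-like model of acetonitrile less 0.7 kcal/mol serves as the estimate of the one in the SMD model of acetonitrile, plus or minus 0.3 kcal/mol, the farthest that the span runs from its median; the margin is as wide as the shift scatters in the class and says nothing of a model's accuracy. Worked through for this step, 23.8 kcal/mol less 0.7 kcal/mol equals 23.1 kcal/mol, while the SMD model of acetonitrile gives 23.2 kcal/mol, a distance of 0.1 kcal/mol, inside the margin; without the 0.7 kcal/mol of the rule the gap is 0.6 kcal/mol. On the same geometries the more reliable ωB97M-V/def2-TZVP puts this step's gas-phase barrier 12.0 kcal/mol higher than B3LYP-D3(BJ)/def2-SVP does.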